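`FC(F)[C:7]#[N+:9][S-:6].CC(=O)O[CH:8]=[C:4](C)C`

What do I see? C7 carries a difluoromethyl group and sits in a triple bond to N9. N9 bears the positive formal charge and S6 the negative one. On the other partner, C8 carries an acetoxy group and one hydrogen, while C4 carries two methyl groups. The reaction as drawn is `FC(F)[C:7]#[N+:9][S-:6].CC(=O)O[CH:8]=[C:4](C)C>>CC(=O)O[C@H:8]1[C:7](C(F)F)=[N:9][S:6][C:4]1(C)C`.

As drawn, from left to right, this step is a 1,3-dipolar cycloaddition of a nitrile sulfide to an alkene.

I read off the changes. C7-C8 forms and S6-C4 forms. C8-C4 drops to a single bond, and C7-N9 drops to a double bond. The product holds a five-membered ring.

Now the forecaster's thinking. The forecaster reasoned that the difluoromethyl group would make C7 electrophilic and that the oxygen on C8 would make the alkene electron-rich. That pairing should bring the barrier down. The forecaster expected the two methyl groups on C4 to cost something at the forming S6-C4 bond. It judged the dipole fragile and reactive. It concluded that the barrier would sit somewhat above the very lowest ones. The forecaster reasoned that two pi bonds would be traded for two sigma bonds. One of those pi bonds would be a weak one in a high-energy dipole. The forecaster concluded that this gain would outweigh any cost from the groups on the ring.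

I need a convention before any energy. Unless something else is named, an energy here is an electronic energy at ωB97M-V/def2-TZVP on geometries from B3LYP-D3(BJ)/def2-SVP in the gas phase, and a barrier is counted from the separated molecules.

I start with the bare energy. The saddle point has a barrier in electronic energy above the separated molecules at ωB97M-V/def2-TZVP//B3LYP-D3(BJ)/def2-SVP in the gas phase that comes to 8.7 kcal/mol. The blind forecast of 13.0 kcal/mol for the barrier in electronic energy above the separated molecules at ωB97M-V/def2-TZVP//B3LYP-D3(BJ)/def2-SVP in the gas phase was 4.3 kcal/mol too high.

I move through the kinds of energy one at a time. Zero-point energy comes next, with a barrier in electronic energy with zero-point energy above the separated molecules at ωB97M-V/def2-TZVP//B3LYP-D3(BJ)/def2-SVP in the gas phase that comes to 9.7 kcal/mol. Enthalpy gives a barrier in enthalpy above the separated molecules at ωB97M-V/def2-TZVP//B3LYP-D3(BJ)/def2-SVP in the gas phase that comes to 9.2 kcal/mol. Free energy brings a barrier in free energy (harmonic, 1 atm) above the separated molecules at ωB97M-V/def2-TZVP//B3LYP-D3(BJ)/def2-SVP in the gas phase that comes to 24.1 kcal/mol. With the low modes treated after Grimme, I have a barrier in free energy (low modes after Grimme, 1 atm) above the separated molecules at ωB97M-V/def2-TZVP//B3LYP-D3(BJ)/def2-SVP in the gas phase that comes to 24.1 kcal/mol.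

The reference state is next. A standard state fixes the reference concentration of each species, and for dissolved species that reference is the molar one. On this reference, the calculation yields a barrier in free energy (harmonic, 1 M) above the separated molecules at ωB97M-V/def2-TZVP//B3LYP-D3(BJ)/def2-SVP in the gas phase that comes to 22.2 kcal/mol. The low-mode treatment there leaves a barrier in free energy (low modes after Grimme, 1 M) above the separated molecules at ωB97M-V/def2-TZVP//B3LYP-D3(BJ)/def2-SVP in the gas phase that comes to 22.2 kcal/mol.

Now I change the zero. The two partners also form a complex, and that is a starting point of its own. Counted from it, the same saddle point has a barrier in electronic energy above the complex of the two partners at ωB97M-V/def2-TZVP//B3LYP-D3(BJ)/def2-SVP in the gas phase that comes to 18.1 kcal/mol. The free-energy count from the complex stands at a barrier in free energy (harmonic, 1 atm) above the complex of the two partners at ωB97M-V/def2-TZVP//B3LYP-D3(BJ)/def2-SVP in the gas phase that comes to 20.6 kcal/mol. Counted from the complex of the two partners the barrier in electronic energy at B3LYP-D3(BJ)/def2-SVP in the gas phase is 11.9 kcal/mol higher than counted from the separated molecules. Keep basis-set superposition in mind: with a double-zeta basis, partners that sit close use each other's basis functions, so the complex and the saddle point both come out a few kcal/mol too low relative to the separated molecules.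

Last, I ask where the step leads. The blind forecast of -48.0 kcal/mol for the reaction energy in electronic energy between the separate, relaxed molecules of the two sides at ωB97M-V/def2-TZVP//B3LYP-D3(BJ)/def2-SVP in the gas phase was 10.9 kcal/mol too high. The two sides show a reaction energy of -58.9 kcal/mol in electronic energy between the separate, relaxed molecules of the two sides at ωB97M-V/def2-TZVP//B3LYP-D3(BJ)/def2-SVP in the gas phase. The path has a reaction energy of -46.3 kcal/mol in electronic energy between the minima at the two ends of the path at ωB97M-V/def2-TZVP//B3LYP-D3(BJ)/def2-SVP in the gas phase. It also has a reaction energy of -35.5 kcal/mol in electronic energy between the minima at the two ends of the path at B3LYP-D3(BJ)/def2-SVP in the gas phase.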